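The bonds to be made and broken stand in `C[CH:9](C)[C:1](=O)[CH:4]=[N+:6]=[N-:3]>>C[CH:9](C)[CH:4]=[C:1]=O.[N:6]#[N:3]`. C9-C4 forms. C9-C1 breaks, and C4-N6 breaks. The step drawn here, read from left to right, is a Wolff rearrangement. The reactant `C[CH:9](C)[C:1](=O)[CH:4]=[N+:6]=[N-:3]` is a diazo ketone: C1 is a carbonyl carbon joined to C9 and to C4. C9 carries two methyl groups and one hydrogen. C4 carries one hydrogen and the diazo group, drawn with a formal positive charge on N6 and a formal negative charge on N3. Two molecules stand on the product side. One, `C[CH:9](C)[CH:4]=[C:1]=O`, is a ketene: C4 carries C9, its hydrogen and C1, and C1 carries its oxygen and C4 alone. The other, `[N:6]#[N:3]`, is molecular nitrogen, made of N6 and N3, with no formal charge on either atom. C1-C4 rises to a double bond, and N6-N3 rises from a double to a triple bond. Reaction energies are differences between the separate, relaxed molecules of the two sides; all energies are electronic energies in the gas phase; only the level of the energy changes: the geometries are those of B3LYP-D3(BJ)/def2-SVP. For this step the calculation gives a reaction energy of -31.5 kcal/mol at M06-2X/def2-TZVP and of -32.8 kcal/mol at ωB97M-V/def2-TZVP; the shift is -1.3 kcal/mol. Among the 110 steps counted for this class, the shift has its median at -1.4 kcal/mol; -1.6 kcal/mol to -1.2 kcal/mol holds eight of ten; this step is among those counted and lies inside that span. On a further step of the class, take 1.4 kcal/mol off its reaction energy at M06-2X/def2-TZVP to estimate the one at ωB97M-V/def2-TZVP, with a margin of 0.2 kcal/mol, that span's farthest reach from its median; the margin is on the shift between the two levels alone, not on how accurate either level is. On this step: -31.5 kcal/mol less 1.4 kcal/mol gives -32.9 kcal/mol, against -32.8 kcal/mol at ωB97M-V/def2-TZVP, 0.1 kcal/mol away, inside the margin.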